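You are looking over a forecaster's shoulder today. It could see the two structures, the bonds that change, the level and the medium. What could it not see? Any number of the calculation. You get the same view, so look at the step as drawn: `[CH2:4]=[N+:7]=[N-:1].COC(OC)[CH:5]=[C:6](C)C>>COC(OC)[C@H:5]1[N:1]=[N:7][CH2:4][C:6]1(C)C`.

The step drawn here, read from left to right, is a 1,3-dipolar cycloaddition of a diazo compound to an alkene. Partner A is `[CH2:4]=[N+:7]=[N-:1]`, which bears N1, C4 and N7, and partner B is `COC([CH:5]=[C:6](C)C)OC`, which bears C5 and C6.

Read the labels with care. N1 is the terminal nitrogen of partner A, and N7 is the central one, joined to C4, the methylene carbon. In partner B, C5 and C6 share a double bond; C5 bears the dimethoxymethyl group and one hydrogen, and C6 bears two methyl groups. Two bonds form, C4-C6 and N1-C5, and a five-membered ring closes. The double bond C6-C5 drops to a single bond, and so does C4-N7. Walk around the product ring and you pass C5, N1, N7, C4 and C6, then arrive back at C5. Both methyl groups stay on C6, and the dimethoxymethyl group stays on C5, outside the ring.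

What would you reason from this drawing? Here is how the forecaster went. The forecaster judged that neither end of the double bond was strongly activated. It reasoned that the frontier-orbital match would be mediocre. The forecaster expected a harder approach of C4 to C6 with its two methyl groups. That should leave C4-C6 the longer forming bond at the saddle point. N1 should reach C5 more easily, so N1-C5 should be the shorter one. The forecaster concluded that the mediocre match plus the cost at C6 should set the barrier, and it guessed one figure for that barrier and one for each forming bond. The forecaster reasoned that two sigma bonds gained for two pi bonds made the step strongly exothermic. It concluded that the transition state should come early.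

Now the calculation. Begin at the saddle point, with the bond to C6. The optimised structure has a C4-C6 distance of 2.20 Å at the transition state. The forecast of 2.40 Å for C4-C6 was 0.20 Å too long.

Turn to the nitrogen end, where the calculation finds an N1-C5 distance of 2.36 Å. The forecast of 2.25 Å for N1-C5 was 0.11 Å too short, which counts as a hit. But the guess that C4-C6 would be the longer forming bond does not hold: it is the shorter of the two.

For scale, the finished ring has a C4-C6 distance of 1.54 Å at the product end of the path and an N1-C5 distance of 1.49 Å. And the path itself? Along the path the bonds change in one stage.

For the next question you need one convention: by bond order is meant the Wiberg bond order in the IAO basis, by charge the IAO charge, at B3LYP-D3(BJ)/def2-SVP. How far have the two new bonds come? The saddle point carries a C4-C6 bond order of 0.36 at the transition state and an N1-C5 bond order of 0.28. In the partners' own bonds it has a C4-N7 bond order of 1.29, a C6-C5 bond order of 1.52 and an N7-N1 bond order of 2.29. Put as progress, C4-C6 stands at 37% of its change in bond order, and N1-C5 stands at 29% of its change in bond order. On average the two forming bonds stand at 33% of their change in bond order. The blind forecast that the transition state would be early holds: this is an early transition state.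

Which pair of orbitals stands closer in energy? The gap from the HOMO of partner B to the LUMO of partner A at B3LYP-D3(BJ)/def2-SVP, 5.2 eV, is smaller than the gap from the HOMO of partner A to the LUMO of partner B at B3LYP-D3(BJ)/def2-SVP, 6.5 eV.

Now you are ready for the energies. Unless something else is named, an energy here is an electronic energy at ωB97M-V/def2-TZVP on geometries from B3LYP-D3(BJ)/def2-SVP in the gas phase and a barrier is counted from the complex of the two partners. In the calculation the step comes to a reaction energy of -33.5 kcal/mol at ωB97M-V/def2-TZVP//B3LYP-D3(BJ)/def2-SVP in the gas phase, in electronic energy, between the minima at the two ends of the path. How high is the climb? The barrier in electronic energy above the complex of the two partners in the gas phase, always with the saddle point and the minima on both sides as optimised at B3LYP-D3(BJ)/def2-SVP, comes to 22.0 kcal/mol at B3LYP-D3(BJ)/def2-SVP, 23.5 kcal/mol at B3LYP/6-31G(d), 20.7 kcal/mol at B3LYP-D3(BJ)/6-31G(d), 25.5 kcal/mol at ωB97X-D/def2-TZVP and 22.9 kcal/mol at ωB97M-V/def2-TZVP. The blind forecast of 17.0 kcal/mol for the barrier in electronic energy above the complex of the two partners at ωB97M-V/def2-TZVP//B3LYP-D3(BJ)/def2-SVP in the gas phase was 5.9 kcal/mol too low.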